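What sits on the reacting atoms? The reaction as drawn is `COC[C:2](=[O:4])[CH2:7][B:6](C)C>>COC[C:2]([O:4][B:6](C)C)=[CH2:7]`. The left side is a ketone, and its carbonyl carbon C2 bears the double bond to O4. C2 has two other neighbours. One is a methoxymethyl group, a methylene carbon joined through an ether oxygen to a methyl group. The other is the methylene carbon C7, which carries two hydrogens and is joined to B6. B6 has three carbon neighbours in this structure: C7 and two methyl groups. O4 is bonded to C2 alone.

What does the other end of the step look like? In `COC[C:2]([O:4][B:6](C)C)=[CH2:7]` the same atoms stand in a new connection. O4 now sits between C2 and B6. C2 bears the methoxymethyl group, O4 and a double bond to C7. C7 has become a terminal methylene end with its two hydrogens. B6 carries its two methyl groups, and its third neighbour is now O4.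

What kind of step is this?

As drawn, from left to right, this step is a 1,3-shift of boron from carbon to oxygen in an alpha-boryl ketone.

Which bonds change between the two structures? B6-O4 forms. B6-C7 breaks. C7-C2 rises to a double bond. C2-O4 drops to a single bond. So one bond forms, one breaks, and two change their order, all of them among the four atoms B6, C7, C2 and O4.

What stays as it was? C2 is bonded to C7 and to O4 on both sides of the arrow, and only the order of those two bonds differs. The methoxymethyl group on C2 passes through the step as drawn, and so do the two methyl groups on B6. No hydrogen moves, and every atom is neutral in both structures. Both sides have the same atoms, so the step is an isomerisation, with boron as the one atom that changes its partner.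

How high is the saddle point on this path, and how far have the bonds come there?

Energies are electronic, at B3LYP-D3(BJ)/def2-SVP in the gas phase, counted from the minimum at the reactant end of the path; how far a bond has come means the share made of its change in Wiberg bond order between the path's two ends. 10.7 kcal/mol up to the saddle point, -17.7 kcal/mol from end to end of the path. The saddle point in numbers: B6-O4 1.59 Å (bond order 0.68) and B6-C7 1.86 Å (bond order 0.58).

The 59 steps of its class, computed alike, have a median of 52% for how far the two forming and breaking bonds have come at the saddle point, and eight of ten lie between 49% and 54%; here it is 48% on the mean: this step lies at the lower edge of that span, within a point of its end. Up to a reaction energy of -13.4 kcal/mol, their median, these steps make up the more downhill half, with saddle points at a median of 51%; the other half at 52%: within a point of each other: in this class the two halves do not part; this step is of the more downhill half. Its class beside two others computed alike, in the order of their median reaction energies; each gives that median and the median of how far the bonds have come at the saddle points: a 1,3-dipolar cycloaddition of a sulfine (a thiocarbonyl oxide) to an alkyne, 633 steps: -56.9 kcal/mol, 30%; this step's class, 59 steps: -13.4 kcal/mol, 52%; a [2,3]-sigmatropic rearrangement of a propargylic sulfenate to an allenyl sulfoxide, 72 steps: +4.1 kcal/mol, 50%.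

In 51 of every 100 steps of this step's class the bond that stands in B6-O4's place is further along at the saddle point than the one in B6-C7's, in 0 the other way round; in 49 the two are level or no call can be made; in this step B6-O4 is the further along. Within 3 points of the median of this step's class: there lie eight of ten or more of its steps, and so much a next step of the class has to allow for. At the more reliable ωB97M-V/def2-TZVP the median reaction energy for the 1,3-dipolar cycloaddition of a sulfine to an alkyne would be about -49 kcal/mol in place of -56.9 kcal/mol. At ωB97M-V/def2-TZVP the median reaction energy for the [2,3]-sigmatropic rearrangement of a propargylic sulfenate to an allenyl sulfoxide would be about -4 kcal/mol in place of +4.1 kcal/mol, so over half of the steps counted for it are downhill, not uphill.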